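Start with the reactant as it sits in its minimum, every bond still as drawn: `CO[C:8]1=[C:4](C)[C@@H:7]2[CH:1]=[C:10](C)[C@H:9]1[O:6][C:11]2=O`. It is a bicyclic lactone. A six-membered carbon ring, C7, C1, C10, C9, C8 and C4, is spanned by a two-atom bridge made of O6 and C11, with the carbonyl oxygen hanging on C11. C7 and C9 are the two bridgeheads, each carrying one hydrogen. The ring holds two double bonds, C1-C10 and C4-C8. C8 bears the methoxy group, and C4 and C10 each bear a methyl group.

The products are the arene `CO[c:8]1[cH:9][c:10](C)[cH:1][cH:7][c:4]1C` and carbon dioxide, `O=[C:11]=[O:6]`. To get there the bridge has to leave. Two bonds break: C7-C11 breaks at one bridgehead, and C9-O6 breaks at the other. O6-C11 rises to a double bond as the bridge becomes a free molecule. The six ring carbons stay joined to one another and end up as the benzene ring of the product, with the methoxy group and both methyl groups where they were.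

That leaves some open questions. Do the two bridgehead bonds let go one after the other, and if so, which goes when? Where along the path does the transition state lie? How high is the climb?

Two conventions are needed to follow the path. On energies, barriers are counted from the minimum at the reactant end of the path; unless something else is named they are given in electronic energy, in the gas phase, at B3LYP-D3(BJ)/def2-SVP. On bonding, the bond orders are of Wiberg's kind, in the IAO basis.

The place to look at the start of the stretch is the pair of bridgehead bonds, one from carbon to carbon and one from carbon to oxygen. In the calculation, at 1% of the stretch of the path in which the bonds change the electronic energy at B3LYP-D3(BJ)/def2-SVP in the gas phase is 5.4 kcal/mol above the minimum at the reactant end of the path, with C7-C11 at 1.56 Å (bond order 0.89), C9-O6 at 1.57 Å (0.83).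

Next comes the top of the hill. Where is it? On the computed path, the transition state comes at 33% of the stretch of the path in which the bonds change. For the height of the climb, the path's own value is a barrier in electronic energy above the minimum at the reactant end of the path at B3LYP-D3(BJ)/def2-SVP in the gas phase that comes to 15.6 kcal/mol. A single-point energy on the same geometries yields a barrier in electronic energy above the minimum at the reactant end of the path at ωB97M-V/def2-TZVP//B3LYP-D3(BJ)/def2-SVP in the gas phase that comes to 20.5 kcal/mol.

Now the question of sequence. Both breaking bonds hold the same bridge, one at each end, and the drawn structures leave open how the two cleavages are timed. The bond orders along the path settle it: along the path C9-O6 changes before C7-C11.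

What remains is the product end. The things to watch there are the same two distances, which now tell how the carbon dioxide stands relative to C7 and C9 of the new arene, and the energy relative to the starting lactone. Close to the end of the bond-changing stretch, at 98% of the stretch of the path in which the bonds change the electronic energy at B3LYP-D3(BJ)/def2-SVP in the gas phase is 25.8 kcal/mol below the minimum at the reactant end of the path, with C7-C11 at 2.35 Å (bond order 0.09), C9-O6 at 2.42 Å (0.02).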